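Notes to self on the ring closure of `CCN(C)C(O)/[NH+]=[C-]\O` to `CN1CCC(O)NC1O`, labelled `CN(C[CH3:4])C(O)/[NH+:7]=[C-:5]\O>>CN1C[CH2:4][CH:5](O)[NH:7]C1O`.

On seeing the structures, the forecaster thought of a carbene-like carbon inserting into a carbon-hydrogen bond of its own chain. The forecaster reasoned that C5 carries a lone pair and an empty orbital. It reasoned that both are stabilised by the hydroxyl oxygen next door and by N7. Such a carbon was expected to be reluctant to insert, so the barrier should lie above that of a plain carbene. Against that, the forecaster mistakenly argued that the hydrogen to be moved would be hydridic and easy to hand over, though it sits on an unactivated methyl group, β to the amine nitrogen. The forecaster also thought that the closing six-membered ring should help. The barrier guess was expected to come from weighing these two sides against each other. For the geometry, the forecaster pictured H4 roughly midway between C4 and C5, so the two bonds to H4 should be stretched to the same length. With the hydrogen midway, the forecaster judged the transition state to be central.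

What the drawing alone says: C4 is the terminal carbon of the ethyl group on the tertiary amine nitrogen, and H4 is one of its hydrogens. C4-H4 breaks, C5-H4 forms and C5-C4 forms, all in the same step. The product ring as drawn has six members and holds both nitrogens. C5 ends up bearing the hydroxyl group, the former H4, N7 and C4.

Now the geometry of the saddle point. C4, C5 and H4 make up a three-membered ring there. The vibrational check yields a single imaginary frequency of 1151i cm-1. Start with the new bond to hydrogen: the optimised structure has C5-H4 at 1.16 Å at the transition state, against C5-H4 at 1.10 Å at the product end of the path. The blind forecast of 1.35 Å for C5-H4 at the transition state came out 0.19 Å too long. Next the bond that is given up. It starts with C4-H4 at 1.10 Å at the reactant end of the path and the saddle point shows C4-H4 at 1.63 Å at the transition state. On that distance, the forecast of 1.35 Å for C4-H4 came out 0.28 Å too short. The ring-closing contact stands with C5-C4 at 2.30 Å, to be set beside C5-C4 at 1.54 Å at the product end of the path.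

How far has each bond come? For the bookkeeping, the charges are IAO charges and the bond orders are of Wiberg's kind, in the IAO basis, at B3LYP-D3(BJ)/def2-SVP. The saddle point carries a C5-H4 bond order of 0.73 at the transition state and a C4-H4 bond order of 0.20. For the carbon-carbon contact, C5-C4 has covered 55% of the way to its product bond order. In progress terms, C5-H4 has covered 78% of the way to its product bond order, and C4-H4 has covered 79% of the way to its product bond order. At the transition state, C5-C4 is less advanced than C5-H4, and at the transition state, C5-C4 is less advanced than C4-H4. The bond outside the three-membered ring has a C5-N7 bond order of 1.23 at the transition state. On average the three forming and breaking bonds stand at 70% of their change in bond order. The same analysis comes with a synchronicity of 0.89 at the transition state, and the path has a single stage. As to where the saddle point lies along the path, the blind forecast that the transition state would be central does not hold: the transition state is late.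

What moves in the imaginary mode? Of the stretching of the three forming and breaking bonds in the imaginary mode, C4-H4 makes up 88%, while of the stretching of the three forming and breaking bonds in the imaginary mode, C5-H4 makes up 11%.

Charges, for my own reference. C5 goes from -0.06 e on C5 at the reactant end of the path to 0.07 e on C5 at the transition state. H4 goes from 0.13 e on H4 at the reactant end of the path to 0.18 e on H4 at the transition state.

Finally the energies. Convention: the level is M06-2X/def2-TZVP//B3LYP-D3(BJ)/def2-SVP in the gas phase and the energies are given in electronic energy, unless something else is named; a barrier is counted from the minimum at the reactant end of the path. The ring closure comes with a -35.3 kcal/mol reaction energy in electronic energy between the minima at the two ends of the path at M06-2X/def2-TZVP//B3LYP-D3(BJ)/def2-SVP in the gas phase. For the climb, the geometry level itself yields a 39.4 kcal/mol barrier in electronic energy above the minimum at the reactant end of the path at B3LYP-D3(BJ)/def2-SVP in the gas phase. A second single-point functional has a 46.8 kcal/mol barrier in electronic energy above the minimum at the reactant end of the path at ωB97M-V/def2-TZVP//B3LYP-D3(BJ)/def2-SVP in the gas phase. The value to keep is a 45.8 kcal/mol barrier in electronic energy above the minimum at the reactant end of the path at M06-2X/def2-TZVP//B3LYP-D3(BJ)/def2-SVP in the gas phase. The blind forecast of 30.0 kcal/mol for the barrier in electronic energy above the minimum at the reactant end of the path at M06-2X/def2-TZVP//B3LYP-D3(BJ)/def2-SVP in the gas phase came out 15.8 kcal/mol too low.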